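`Clc1ccccc1[N:6]=[N+:8]=[N-:3].C[Se][CH:5]=[CH2:4]`

Read the drawing before anything else. The azide carries a chlorophenyl ring on N6, with the chlorine on the ring carbon next to the one that holds N6. N8 sits in the middle of the azide with a formal plus charge, and N3 stands at the free end with a formal minus. The alkene carries a methylseleno group on C5, while C4 is a bare methylene end. The reaction as drawn is `Clc1ccccc1[N:6]=[N+:8]=[N-:3].C[Se][CH:5]=[CH2:4]>>C[Se][C@@H:5]1[N:3]=[N:8][N:6](c2ccccc2Cl)[CH2:4]1`.

As drawn, from left to right, this step is a 1,3-dipolar cycloaddition of an azide to an alkene.

Two bonds form, N6-C4 and N3-C5. N6-N8 and C4-C5 each drop to a single bond. The product is a neutral five-membered ring with three nitrogens in a row, the aryl group on N6 and the methylseleno group on C5.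

From the structures one would expect the straight azide to need bending on the way to the saddle point. The forecaster reasoned that the selenium should speed the step a little compared with an alkene lacking such a group. The forecaster argued that turning two pi bonds into two sigma bonds should release energy. The forecaster judged that the new ring would be only moderately stable and that some conjugation of the aryl group with the azide would be lost. The forecaster concluded that the step should run downhill by a moderate amount.

Unless the sentence names something else, read every energy as electronic energy at ωB97M-V/def2-TZVP on geometries from B3LYP-D3(BJ)/def2-SVP in the gas phase and every barrier as measured from the separated molecules. The calculation finds a barrier of 18.9 kcal/mol at ωB97M-V/def2-TZVP//B3LYP-D3(BJ)/def2-SVP in the gas phase, in electronic energy, above the separated molecules for this step. The blind forecast of 19.0 kcal/mol for the barrier in electronic energy above the separated molecules at ωB97M-V/def2-TZVP//B3LYP-D3(BJ)/def2-SVP in the gas phase was 0.1 kcal/mol too high, which counts as a hit.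

Next, the same structures go through other methods. With the saddle point and the minima on both sides kept as optimised at B3LYP-D3(BJ)/def2-SVP, the barrier in electronic energy above the separated molecules in the gas phase comes to 14.1 kcal/mol at B3LYP-D3(BJ)/def2-SVP, 11.7 kcal/mol at B3LYP-D3(BJ)/6-31G(d), 16.5 kcal/mol at PBE0-D3(BJ)/def2-TZVP, 18.7 kcal/mol at ωB97X-D/def2-SVP and 18.9 kcal/mol at ωB97M-V/def2-TZVP. Taking the methods one at a time, with B3LYP-D3(BJ)/def2-SVP as the reference, B3LYP-D3(BJ)/6-31G(d)//B3LYP-D3(BJ)/def2-SVP gives a barrier, counted from the separated molecules, that is 2.4 kcal/mol lower, in electronic energy in the gas phase. On the same footing, with B3LYP-D3(BJ)/def2-SVP as the reference, PBE0-D3(BJ)/def2-TZVP//B3LYP-D3(BJ)/def2-SVP gives a barrier, counted from the separated molecules, that is 2.4 kcal/mol higher, in electronic energy in the gas phase. The remaining comparison runs the same way: with B3LYP-D3(BJ)/def2-SVP as the reference, ωB97X-D/def2-SVP//B3LYP-D3(BJ)/def2-SVP gives a barrier, counted from the separated molecules, that is 4.6 kcal/mol higher, in electronic energy in the gas phase.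

Last comes the surrounding medium, four settings in all. At B3LYP-D3(BJ)/def2-SVP, in electronic energy, a conductor-like polarizable continuum model of acetonitrile in place of the gas phase moves the barrier, counted from the separated molecules, by 0.6 kcal/mol: the two values count as about the same. With the other model of that solvent, at B3LYP-D3(BJ)/def2-SVP, in electronic energy, the SMD (solvation model based on density) continuum model of acetonitrile in place of the gas phase lowers the barrier, counted from the separated molecules, by 1.4 kcal/mol. Moving to the second solvent, at B3LYP-D3(BJ)/def2-SVP, in electronic energy, a conductor-like polarizable continuum model of toluene in place of the gas phase moves the barrier, counted from the separated molecules, by 0.4 kcal/mol: the two values count as about the same. Its other model completes the set: at B3LYP-D3(BJ)/def2-SVP, in electronic energy, the SMD (solvation model based on density) continuum model of toluene in place of the gas phase lowers the barrier, counted from the separated molecules, by 1.3 kcal/mol.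

That leaves where the step leads. The step closes with a -25.2 kcal/mol reaction energy at ωB97M-V/def2-TZVP//B3LYP-D3(BJ)/def2-SVP in the gas phase, in electronic energy, between the minima at the two ends of the path. The geometry's own method gives a -18.5 kcal/mol reaction energy at B3LYP-D3(BJ)/def2-SVP in the gas phase, in electronic energy, between the minima at the two ends of the path. The two sides, taken apart, show a -30.7 kcal/mol reaction energy at ωB97M-V/def2-TZVP//B3LYP-D3(BJ)/def2-SVP in the gas phase, in electronic energy, between the separate, relaxed molecules of the two sides. The blind forecast of -24.0 kcal/mol for the reaction energy in electronic energy between the separate, relaxed molecules of the two sides at ωB97M-V/def2-TZVP//B3LYP-D3(BJ)/def2-SVP in the gas phase was 6.7 kcal/mol too high.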